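`C=CC[N:4]=[N+:3]=[N-:1].CO/[CH:2]=[CH:7]/C`

N4-C2 and N1-C7 have to be made here: `C=CC[N:4]=[N+:3]=[N-:1].CO/[CH:2]=[CH:7]/C>>C=CC[N:4]1[N:3]=[N:1][C@@H:7](C)[C@@H:2]1OC`. No bond is drawn as breaking outright, but C2-C7 drops to a single bond and N4-N3 drops to a single bond. N4 carries the side chain with the terminal double bond, which is drawn alike on both sides. C2 carries the methoxy group and C7 the methyl group. Reading the product, N4, N3, N1, C7 and C2 make up a five-membered ring.

The step drawn here, read from left to right, is a 1,3-dipolar cycloaddition of an azide to an alkene.

Geometry comes first: the saddle point and the minima on both sides were optimised at B3LYP-D3(BJ)/def2-SVP in gas phase, and each further level in these notes is a single point on those structures. What I want to know: how high is the barrier at that level, what does the reaction energy come to, and how far do both numbers differ at the four other levels?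

What follows is electronic energy at B3LYP-D3(BJ)/def2-SVP in the gas phase, with each barrier counted from the separated molecules, wherever nothing else is named. On that footing the calculation gives a 14.0 kcal/mol barrier in electronic energy above the separated molecules at B3LYP-D3(BJ)/def2-SVP in the gas phase. Between the two sides of the step stands a reaction energy of -29.6 kcal/mol in electronic energy between the separate, relaxed molecules of the two sides at B3LYP-D3(BJ)/def2-SVP in the gas phase.

The next three levels share one basis set, and I take them one functional after another, each set against the geometry's own level.

The opening one of the three has a 20.7 kcal/mol barrier in electronic energy above the separated molecules at B3LYP/6-31G(d)//B3LYP-D3(BJ)/def2-SVP in the gas phase. Across the whole step, the calculation has a reaction energy of -24.5 kcal/mol in electronic energy between the separate, relaxed molecules of the two sides at B3LYP/6-31G(d)//B3LYP-D3(BJ)/def2-SVP in the gas phase. Set against B3LYP-D3(BJ)/def2-SVP, B3LYP/6-31G(d)//B3LYP-D3(BJ)/def2-SVP raises the barrier, counted from the separated molecules, by 6.7 kcal/mol; both barriers are in electronic energy in the gas phase.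

The second of the three brings a 12.8 kcal/mol barrier in electronic energy above the separated molecules at B3LYP-D3(BJ)/6-31G(d)//B3LYP-D3(BJ)/def2-SVP in the gas phase. Its figure for the whole step is a reaction energy of -31.1 kcal/mol in electronic energy between the separate, relaxed molecules of the two sides at B3LYP-D3(BJ)/6-31G(d)//B3LYP-D3(BJ)/def2-SVP in the gas phase. Set against B3LYP-D3(BJ)/def2-SVP, B3LYP-D3(BJ)/6-31G(d)//B3LYP-D3(BJ)/def2-SVP lowers the barrier, counted from the separated molecules, by 1.2 kcal/mol; both barriers are in electronic energy in the gas phase.

Third comes a 17.9 kcal/mol barrier in electronic energy above the separated molecules at M06-2X/6-31G(d)//B3LYP-D3(BJ)/def2-SVP in the gas phase. For the whole step, I note a reaction energy of -37.1 kcal/mol in electronic energy between the separate, relaxed molecules of the two sides at M06-2X/6-31G(d)//B3LYP-D3(BJ)/def2-SVP in the gas phase. Set against B3LYP-D3(BJ)/def2-SVP, M06-2X/6-31G(d)//B3LYP-D3(BJ)/def2-SVP raises the barrier, counted from the separated molecules, by 3.9 kcal/mol; both barriers are in electronic energy in the gas phase.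

One level remains, with a functional and a basis set of its own. What does it give for this saddle point? It comes out with a 19.7 kcal/mol barrier in electronic energy above the separated molecules at ωB97X-D/6-311+G(d,p)//B3LYP-D3(BJ)/def2-SVP in the gas phase. Its figure for the whole step is a reaction energy of -33.9 kcal/mol in electronic energy between the separate, relaxed molecules of the two sides at ωB97X-D/6-311+G(d,p)//B3LYP-D3(BJ)/def2-SVP in the gas phase. Set against B3LYP-D3(BJ)/def2-SVP, ωB97X-D/6-311+G(d,p)//B3LYP-D3(BJ)/def2-SVP raises the barrier, counted from the separated molecules, by 5.7 kcal/mol; both barriers are in electronic energy in the gas phase.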